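I begin with what the forecaster could see. It had the structures, the bonds that change, the level, the medium and the question asked. It had no number from the calculation: no energy, no length, no bond order. I put myself in that seat and look at the drawing.

The reaction as drawn is `C/[N+:2]([CH2-:1])=[CH:3]/[C:4](C)=O.CS[C:8]#[CH:7]>>CS[C:8]1=[CH:7][CH2:1][N:2](C)[C@@H:3]1[C:4](C)=O`.

As drawn, from left to right, this step is a 1,3-dipolar cycloaddition of an azomethine ylide to an alkyne.

Partner A is `[CH2-:1]/[N+:2](C)=[CH:3]\[C:4](C)=O`, which bears C1, N2, C3 and C4, and partner B is `[CH:7]#[C:8]SC`, which bears C7 and C8.

I read partner A along its chain. C1 is a bare methylene end, bonded to N2. N2 carries a methyl group and a double bond to C3. C3 carries one hydrogen and the acetyl group, whose carbonyl carbon is C4. Now partner B. C7 is the alkyne carbon with a hydrogen on it. C8 is the alkyne carbon with the methylthio group. Two bonds form: C1-C7 and C3-C8. C8-C7 is drawn triple on the left and double on the right, and N2-C3 goes from double to single. The product holds a five-membered ring. I have the atoms straight, so I move to the forecaster's reasoning.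

The forecaster reasoned that the acetyl group on C3 would lower the highest occupied orbital of the ylide. It concluded that this should raise the barrier. The forecaster judged that the methylthio group would donate electrons, so the two partners should be poorly matched as donor and acceptor. Next came the two contacts. The forecaster reasoned that C1 and C7 are bare carbons, so C1-C7 could approach closely. It expected C3-C8 to stay the longer contact, because C3 carries the acetyl group and C8 the sulfur. It also reasoned that sulfur donation should make C8 a less attractive partner for C3. The forecaster thought that a stiff alkyne should keep both forming bonds long at the transition state. It concluded that the transition state would be early, closer to the reactant complex than to the product.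

That was the forecast. Now I go to the calculation, one item at a time, and I commit to each before I move on. I fix the terms for the energies. The setting, unless another is named: electronic energy, ωB97M-V/def2-TZVP//B3LYP-D3(BJ)/def2-SVP, the gas phase, with a barrier measured from the complex of the two partners.

I start with the frontier orbitals. Partner A has the HOMO of partner A at -5.2 eV at B3LYP-D3(BJ)/def2-SVP and the LUMO of partner A at -1.3 eV at B3LYP-D3(BJ)/def2-SVP. Partner B has the HOMO of partner B at -6.2 eV at B3LYP-D3(BJ)/def2-SVP and the LUMO of partner B at -0.1 eV at B3LYP-D3(BJ)/def2-SVP. The gap from the HOMO of partner A to the LUMO of partner B at B3LYP-D3(BJ)/def2-SVP, 5.1 eV, and the gap from the HOMO of partner B to the LUMO of partner A at B3LYP-D3(BJ)/def2-SVP, 4.9 eV, are about the same.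

How high is the climb? The computed path has an 8.4 kcal/mol barrier at ωB97M-V/def2-TZVP//B3LYP-D3(BJ)/def2-SVP in the gas phase, in electronic energy, above the complex of the two partners. The blind forecast of 13.0 kcal/mol for the barrier in electronic energy above the complex of the two partners at ωB97M-V/def2-TZVP//B3LYP-D3(BJ)/def2-SVP in the gas phase came out 4.6 kcal/mol too high. The path runs in one stage. Across the whole step there is a reaction energy of -63.6 kcal/mol at ωB97M-V/def2-TZVP//B3LYP-D3(BJ)/def2-SVP in the gas phase, in electronic energy, between the minima at the two ends of the path.

I turn to the saddle point and take the contacts one at a time. The optimised structure has a C1-C7 distance of 2.26 Å at the transition state. The forecast of 2.25 Å for C1-C7 came out 0.01 Å too short, which counts as a hit. The second contact shows a C3-C8 distance of 2.63 Å. The forecast of 2.45 Å for C3-C8 came out 0.18 Å too short. For scale, I note the end of the path, with a C1-C7 distance of 1.51 Å at the product end of the path and a C3-C8 distance of 1.53 Å.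

Distances are one measure and bonding is another, so I need the second as well. The bond orders are of Wiberg's kind, in the IAO basis and the charges are IAO charges, at B3LYP-D3(BJ)/def2-SVP. At the saddle point I count a C1-C7 bond order of 0.29 at the transition state and a C3-C8 bond order of 0.16. The bonds of the old framework show a C8-C7 bond order of 2.50, a C3-C4 bond order of 1.16 and a C1-N2 bond order of 1.38.

How far along has the saddle point come? C1-C7 has covered 28% of the way to its product bond order, and C3-C8 has covered 16% of the way to its product bond order. The two forming bonds have made 22% of their change in bond order on average. The blind forecast that the transition state would be early holds: this is an early transition state.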